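Study notes on one step: `O[C:4](O)=[O:6].C[C:8](C)=[CH:10][OH:1]>>C[CH:8](C)[C:10](=[O:1])[C:4](O)(O)[OH:6]`.

On seeing the structures the forecaster thought this an unusual addition of an enol to the carbonyl carbon of carbonic acid. It reasoned that the oxygen-bearing carbon C10 would act as the nucleophile in place of the terminal carbon C8.

Before going on, I'll read the drawing. Partner A is `C[C:8](C)=[CH:10][OH:1]`, which bears O1, H10, H1, C8 and C10, and partner B is `[O:6]=[C:4](O)O`, which bears C4 and O6. Partner A carries two methyl groups on C8, while C10 carries H10 and the hydroxyl oxygen O1. Partner B has C4 joined to O6 by a double bond and also carries two hydroxyl groups on C4. In the product, the former H10 sits on C8, C10 is bonded to C4, and the former H1 sits on O6. Three bonds form, namely C8-H10, C4-C10 and O6-H1, and two break, namely C10-H10 and O1-H1. As drawn, C10-O1 rises to a double bond, while C8-C10 and C4-O6 each drop to a single bond.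

Back to the forecast. The forecaster judged carbonic acid a weak electrophile because of its two hydroxyl groups. The enol should give little help as a nucleophile either. The forecaster reasoned that coupling a hydride shift, a new carbon-carbon bond and a proton relay would demand a tight cyclic arrangement. The forecaster inferred from this a barrier above that of a simple enol addition to a reactive carbonyl. The forecaster pictured the migrating hydride roughly midway between C10 and C8. The proton relay should be the easier part, with O6-H1 already close to a normal hydroxyl bond. The forecaster concluded that the transition state would be central, with the carbon-carbon bond still forming and the hydride in mid-transfer.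

Now the computed saddle point. It comes with a single imaginary frequency of 158i cm-1. The path has a single stage.

Heights next, with one convention for these notes: unless something else is named, an energy here is an electronic energy at M06-2X/def2-TZVP on geometries from B3LYP-D3(BJ)/def2-SVP in the gas phase, and a barrier is counted from the separated molecules. A first figure for the climb is a 54.4 kcal/mol barrier in electronic energy above the separated molecules at B3LYP-D3(BJ)/def2-SVP in the gas phase. The reference figure is a 59.3 kcal/mol barrier in electronic energy above the separated molecules at M06-2X/def2-TZVP//B3LYP-D3(BJ)/def2-SVP in the gas phase. The blind forecast of 58.0 kcal/mol for the barrier in electronic energy above the separated molecules at M06-2X/def2-TZVP//B3LYP-D3(BJ)/def2-SVP in the gas phase was 1.3 kcal/mol too low, which counts as a hit.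

How is the cost split between the two partners? The electronic distortion energy of partner B at B3LYP-D3(BJ)/def2-SVP in the gas phase, 65.0 kcal/mol, is smaller than that of partner A, 104.1 kcal/mol. Opposite these stands an electronic interaction energy of -114.8 kcal/mol between the two distorted partners at the transition state at B3LYP-D3(BJ)/def2-SVP in the gas phase. The frontier orbitals are the next thing to note. The gap from the HOMO of partner B to the LUMO of partner A at B3LYP-D3(BJ)/def2-SVP, 9.3 eV, is larger than the gap from the HOMO of partner A to the LUMO of partner B at B3LYP-D3(BJ)/def2-SVP, 6.4 eV.

Now the geometry, bond by bond, beginning at H10. The bond to C10 goes from C10-H10 measuring 1.10 Å at the reactant end of the path to C10-H10 measuring 1.14 Å at the transition state. The forecast of 1.35 Å for C10-H10 was 0.21 Å too long. The receiving carbon shows C8-H10 measuring 1.97 Å.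

Over at H1, the old bond goes from O1-H1 measuring 0.98 Å at the reactant end of the path to O1-H1 measuring 1.54 Å at the transition state. The new bond on the other oxygen stands at O6-H1 measuring 1.04 Å. The forecast of 1.05 Å for O6-H1 was 0.01 Å too long, which counts as a hit. The carbon-carbon bond shows C4-C10 measuring 1.65 Å, against C4-C10 measuring 1.56 Å at the product end of the path.

The imaginary mode is worth a line in these notes as well. Of the stretching of the several forming and breaking bonds in the imaginary mode, O1-H1 makes up 44%, and of the stretching of the several forming and breaking bonds in the imaginary mode, C8-H10 makes up 35%.

Next, how far has each bond travelled? By bond order is meant the Wiberg bond order in the IAO basis, by charge the IAO charge, at B3LYP-D3(BJ)/def2-SVP. C4-C10 has covered 84% of the way to its product bond order at the transition state, and O6-H1 has covered 80% of the way to its product bond order. O1-H1 has covered 79% of the way to its product bond order. C8-H10 has covered 12% of the way to its product bond order, and C10-H10 has covered 19% of the way to its product bond order. For H1, along the path O6-H1 and O1-H1 change together. For H10, along the path C10-H10 and C8-H10 change together. Along the path C8-H10 lags behind C4-C10. On average the several forming and breaking bonds stand at 55% of their change in bond order at the transition state.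

On the overall place of the saddle point, the blind forecast that the transition state would be central holds: the saddle point is central.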